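The question is which bonds change in `COC(=O)C[C:7]1=[CH:8][C@H:6](C)[S:2](=O)(=O)[CH2:3]1>>COC(=O)C[C:7](/[CH:8]=[CH:6]\C)=[CH2:3].O=[S:2]=O`, and what margin to keep on the barrier of a further step of its class.

The reactant `COC(=O)C[C:7]1=[CH:8][C@H:6](C)[S:2](=O)(=O)[CH2:3]1` is a five-membered ring. Its sulfur S2 carries two oxygens and is bonded to C6 and C3. C6 bears a methyl group and one hydrogen and is a stereocentre, and C3 is a methylene group. C7, next to C3, bears a methylene group that leads on to a methyl ester, and C8, next to C6, bears one hydrogen.

As drawn, from left to right, this step is a cheletropic loss of sulfur dioxide from a 3-sulfolene to a diene.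

C6-S2 breaks and C3-S2 breaks, and S2 leaves with its two oxygens as sulfur dioxide, `O=S=O`. The four carbons C3, C7, C8 and C6 make up the open chain of the diene `[CH2:3]=[C:7](/[CH:8]=[CH:6]\C)CC(=O)OC`. C8-C7 drops to a single bond. C6-C8 rises to a double bond, and C7-C3 rises to a double bond. C3 is now the methylene end of the diene. In the diene C6 is no stereocentre, and the double bond C6-C8 is drawn with the methyl group and C7 cis.

All barriers rest on electronic energies from B3LYP-D3(BJ)/def2-SVP; each barrier stands above the reactant at its lowest located minimum; a solvent model enters by single points alone, on the geometries optimised in the gas phase. For this step the calculation gives a barrier of 21.5 kcal/mol in the gas phase and of 22.8 kcal/mol in a conductor-like polarizable continuum model of toluene, and the shift is +1.3 kcal/mol. Across the 494 steps counted in this class, the shift of the barrier has +0.7 kcal/mol as its median and +0.1 kcal/mol to +1.2 kcal/mol as the span of eight in ten; this step, itself counted, lies above that span. As for a further step of this class, the barrier in the gas phase plus 0.7 kcal/mol serves as the estimate of the one in the conductor-like model of toluene; the margin on that is 0.6 kcal/mol, the span's greatest distance from the median; the margin is on the shift alone, not on how true the continuum model is; with 0.6 kcal/mol of margin on 0.7 kcal/mol, eight cases of ten share the sign of the shift, while its size runs from +0.1 kcal/mol to +1.2 kcal/mol. For the step at hand, 21.5 kcal/mol plus 0.7 kcal/mol gives 22.2 kcal/mol, beside 22.8 kcal/mol computed in the conductor-like model of toluene, a distance of 0.6 kcal/mol, inside the margin; the barrier in the gas phase, left as it is, lies 1.3 kcal/mol from the value computed in the conductor-like model of toluene; the margin goes by the span's longer side, so a step past the end that lies nearer the median may still be inside it. With the geometries unchanged, a better level, ωB97M-V/def2-TZVP, gives this step a gas-phase barrier of 37.8 kcal/mol.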